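The forecaster could see the drawn structures, the list of bonds that change, and the method to be used. The energies, distances and bond orders of the calculation were hidden from it. The reactant is `CCO/[CH:6]=[CH:8]/[O:7][CH2:3]/[CH:5]=[CH:2]\C` and the product is `CCO[C@@H:6]([C@@H:2](C)[CH:5]=[CH2:3])[CH:8]=[O:7]`.

What do the structures alone say? O7 links a vinyl part, C8 and C6, to an allyl part, C3, C5 and C2. C6 carries an ethoxy group and C2 carries a methyl group. C6-C2 forms and O7-C3 breaks. C8-O7 rises to a double bond, which makes C8 the aldehyde carbon of the product. C3-C5 rises to a double bond and becomes the vinyl end. C6-C8 drops to a single bond, and C5-C2 drops to a single bond. At the transition state the reacting atoms form a ring of six atoms, a chair.

How high should the barrier be? The forecaster reasoned that the ethoxy group on C6 would push electron density into the vinyl ether. It thought that this would polarise the transition state and bring the barrier down somewhat against the unsubstituted parent. The forecaster argued that the methyl group on C2 and the cis alkene would cost something in the chair. The two effects were expected to cancel in part, so the barrier should come out somewhat under the parent's.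

How long should the two changing bonds be? The forecaster pictured a transition state with a long forming bond and a stretched breaking bond. It reasoned that the ethoxy group would let the cleavage of O7-C3 run somewhat further than the formation of C6-C2. The forecaster judged that both bonds would stand roughly midway in their change, so the transition state should be central.

Now the calculation, beginning with the geometry. At the product end of the path the new bond is a plain single bond, with C6-C2 at 1.56 Å at the product end of the path. The optimised saddle point has C6-C2 at 2.44 Å at the transition state. The forecast of 2.25 Å for C6-C2 is 0.19 Å shorter than the calculated value.

The next bond to ask about is the one that is given up. The reactant minimum starts with O7-C3 at 1.42 Å at the reactant end of the path, and the saddle point shows O7-C3 at 1.99 Å at the transition state. On this distance: the forecast of 1.95 Å for O7-C3 is 0.04 Å shorter than the calculated value and counts as a hit.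

What does the climb cost? For the energies, the level is B3LYP-D3(BJ)/def2-SVP in the gas phase and the energies are given in electronic energy, unless something else is named; a barrier is counted from the minimum at the reactant end of the path. The reaction has a barrier in electronic energy above the minimum at the reactant end of the path at B3LYP-D3(BJ)/def2-SVP in the gas phase that comes to 20.5 kcal/mol. As to that height, the blind forecast of 25.5 kcal/mol for the barrier in electronic energy above the minimum at the reactant end of the path at B3LYP-D3(BJ)/def2-SVP in the gas phase lies 5.0 kcal/mol over the calculated value. Between the two minima the computed path has a reaction energy in electronic energy between the minima at the two ends of the path at B3LYP-D3(BJ)/def2-SVP in the gas phase that comes to -16.6 kcal/mol.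

How far have the bonds come at the saddle point? A word on the measure: the bond orders are of Wiberg's kind, in the IAO basis and the charges are IAO charges. In the calculation C6-C2 has covered 26% of the way to its product bond order at the transition state, and O7-C3 has covered 59% of the way to its product bond order. On average the two forming and breaking bonds stand at 43% of their change in bond order. Concerning the place of the saddle point on the path, the blind forecast that the transition state would be central holds: the saddle point is central.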